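`N#C[C:3](C#N)=[CH:2][CH2:5][N:7]=[N+:6]=[N-:8]>>N#C[C:3](C#N)([CH:2]=[CH2:5])[N:8]=[N+:6]=[N-:7]`

`c1cc([C:3](c2ccncc2)=[CH:2][CH2:5][N:7]=[N+:6]=[N-:8])ccn1>>c1cc([C:3](c2ccncc2)([N:8]=[N+:6]=[N-:7])[CH:2]=[CH2:5])ccn1`

As drawn, from left to right, either reaction is a [3,3]-sigmatropic shift of an allylic azide (Winstein rearrangement).

One change between the two structures: where the cyano member has two cyano groups on C3, the 4-pyridyl member has two 4-pyridyl groups, each a pyridine ring joined to C3 through the ring carbon opposite the ring nitrogen. Everything else as drawn is the same. Each reactant is an open chain of three carbons. C5 is a methylene carbon carrying the azide, C2 bears one hydrogen, and C3 is joined to C2 by a double bond. The azide is attached through N7, N6 is its central atom with the formal plus charge, and N8 is the terminal atom with the formal minus charge.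

In both reactions N8-C3 forms and N7-C5 breaks. C2-C3 drops to a single bond, and C5-C2 rises to a double bond. The three nitrogens stay linked, now attached at the other end: N8 is the atom on carbon, N7 is terminal with the formal minus charge, and N6 stays central with the formal plus charge. The changed group sits directly on C3, an atom that gains a bond. Each product has C3 as a saturated carbon carrying the azide and a vinyl group made of C2 and C5, plus the two cyano groups in the cyano member or the two 4-pyridyl groups in the 4-pyridyl member.

All barriers here come from one level, B3LYP-D3(BJ)/def2-SVP, in the gas phase; a barrier means, for both members, the height above the reactant at its lowest located minimum; both kinds of energy rest on the geometries computed at B3LYP-D3(BJ)/def2-SVP, and the harmonic frequencies are computed there too; no lower barrier is named where the two lie within 1.0 kcal/mol; 298.15 K and 1 atm, ideal gas, are the conditions of the free energies.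

The cyano member's barrier stands at 32.3 kcal/mol and the 4-pyridyl member's at 26.6 kcal/mol in electronic energy, a gap of 5.7 kcal/mol with the 4-pyridyl member as the lower.

In free energy one finds a barrier of 32.3 kcal/mol for the cyano member and of 26.6 kcal/mol for the 4-pyridyl member; between the two lies a gap of 5.7 kcal/mol, the 4-pyridyl member being the lower.

The barriers move by 0.0 kcal/mol for the cyano member and by 0.0 kcal/mol for the 4-pyridyl member between electronic energy and free energy; the gap, the 4-pyridyl member's barrier less the cyano member's, stays at -5.7 kcal/mol: unchanged to the tenth.

Over 107 counted pairs, made of 83 reactions of this class, the sizes of the moves have these medians: 0.1 kcal/mol for a barrier, 0.3 kcal/mol for a gap; for eight of ten gaps the move is 0.6 kcal/mol or less; the order that is called in electronic energy, in 93 pairs, stands in free energy in 88, is turned round in none and is too close to call in 5; the count takes in this pair too.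

When a further pair of the class is taken up, the gap in electronic energy carries over to free energy as it is, within 0.6 kcal/mol in eight cases of ten; the barriers themselves move no further in this class: 0.1 kcal/mol in the median against 0.3 kcal/mol; none of these numbers says how accurate the harmonic treatment is.

This pair's own move of the gap, 0.0 kcal/mol, lies within the 0.6 kcal/mol that covers eight cases of ten; and the order stands: the lower barrier is the 4-pyridyl member's in electronic energy and in free energy.

How often such an estimate holds was counted on some computed cases of the class; for further cases it may hold less often.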